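`CO/[CH:4]=[CH:7]\[CH:2]=[CH2:3].N#C[C:6]#[C:1]C#N`

Start with the ring of six atoms in which the bonds change, C3, C2, C7, C4, C1 and C6, and read it off the reaction as drawn: `CO/[CH:4]=[CH:7]\[CH:2]=[CH2:3].N#C[C:6]#[C:1]C#N>>CO[C@H:4]1[CH:7]=[CH:2][CH2:3][C:6](C#N)=[C:1]1C#N`. As drawn, from left to right, this step is a Diels-Alder reaction with an alkyne as the dienophile. What are the two molecules on the left? The diene `[CH2:3]=[CH:2]/[CH:7]=[CH:4]\OC` is an open chain of four carbons, C4, C7, C2 and C3, with double bonds at C7-C4 and C3-C2 and a single bond at C2-C7 between them. The alkyne `N#C[C:6]#[C:1]C#N` supplies C6 and C1, joined by a triple bond. And on the right? You find one molecule, `CO[C@H:4]1[CH:7]=[CH:2][CH2:3][C:6](C#N)=[C:1]1C#N`, with a closed ring of six carbons. Which bonds are new? There are two, C3-C6 and C4-C1, each joining an end of the diene to a carbon of the alkyne. What is lost? No pair of bonded atoms comes apart. C7-C4 drops to a single bond, C3-C2 drops to a single bond, and C6-C1 drops to a double bond. C2-C7 rises to a double bond. What sits at the reacting atoms? C4 carries a methoxy group, and in the diene that group stands on the same side of C7-C4 as C2. C3 is a methylene end. C6 and C1 each bear one cyano group. On the product side, C4 is drawn as a stereocentre. The class is one in which two molecules become one; for both reaction energies the reactant side's energy is taken off the product side's: a difference between the separate, relaxed molecules of the two sides; a single level serves throughout, B3LYP-D3(BJ)/def2-SVP in the gas phase, for geometries and harmonic frequencies too; each species counts as an ideal gas at 1 atm, 298.15 K. In electronic energy the reaction energy is -60.8 kcal/mol, in free energy -44.3 kcal/mol: this step's correction comes to +16.5 kcal/mol. The entropy term alone comes to +13.6 kcal/mol: the product is one molecule where two moved and turned freely, and that motion is now vibration; zero-point energy and thermal enthalpy make up the other +2.9 kcal/mol of the correction. Over all 22,021 computed steps in which two molecules become one, whatever their class, none larger than 28 non-hydrogen atoms, the corrections have their median at +18.1 kcal/mol; +16.1 kcal/mol to +19.7 kcal/mol holds four in five; without a class to go by, the estimate is the electronic reaction energy plus 18.1 kcal/mol, give or take 2.0 kcal/mol. That count is mostly of cycloadditions, though, and a whole class of any kind can lie outside its margin, often at about 15 kcal/mol. Counting this class alone, 121 steps give a median correction of +16.6 kcal/mol, four in five between +15.6 kcal/mol and +19.0 kcal/mol; this step's own correction lies inside that range. To estimate the reaction energy in free energy of a further step of this class, add 16.6 kcal/mol to its electronic reaction energy and allow 2.4 kcal/mol (how far that range reaches from its median); it is the correction's spread that the margin measures: how accurate the reaction energy is at this level is another matter. Worked on this step, the rule by the count of molecules gives -42.7 kcal/mol; computed: -44.3 kcal/mol; 1.6 kcal/mol apart, inside the count's margin of 2.0 kcal/mol. The class's rule on this step: -60.8 kcal/mol plus 16.6 kcal/mol gives -44.2 kcal/mol, 0.1 kcal/mol from the computed -44.3 kcal/mol, inside the class's margin of 2.4 kcal/mol; the nearer estimate is the class's.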